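Start with the groups around the reacting atoms, which you can read straight off the drawing: `CC[C@@H:5](c1ccncc1)[C:7](=O)[CH:9]=[N+:2]=[N-:1]>>CC[C@@H:5](c1ccncc1)[CH:9]=[C:7]=O.[N:2]#[N:1]`. The step drawn here, read from left to right, is a Wolff rearrangement.

What do you have on the left? One molecule, a diazo ketone. Its carbonyl carbon is C7, bonded to C5 on one side and to C9 on the other. What sits on C5? An ethyl group, a hydrogen and a pyridine ring, joined through the ring carbon opposite the ring nitrogen; C5 is a stereocentre, drawn with a defined configuration. And on C9? One hydrogen and the diazo group, where N2 carries the formal plus charge and the terminal N1 carries the formal minus charge.

What do you have on the right? Two molecules. One is a ketene, in which C9 is double-bonded to C7 and C7 is double-bonded to the oxygen. The other is dinitrogen, made of N2 and N1 alone, with no formal charge on either atom.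

Which bonds are new, and which are gone? C5-C9 is a new bond, and C5-C7 is lost, so the carbon bearing the ethyl group and the ring is attached to C9 on the right. C9-N2 breaks as well, and this cut separates the dinitrogen from the carbon skeleton. C7-C9 rises to a double bond. N2-N1, drawn double on the left, is drawn triple on the right.

In this class one molecule becomes two; the two reaction energies told here are taken between the separate, relaxed molecules of the two sides, as the product side's energy less the reactant side's; everything here is at B3LYP-D3(BJ)/def2-SVP in the gas phase, the geometries and harmonic frequencies too; each species counts as an ideal gas at 1 atm, 298.15 K. This step has an electronic reaction energy of -20.9 kcal/mol; in free energy it stands at -34.0 kcal/mol: a correction of -13.1 kcal/mol. -11.2 kcal/mol is the entropy term by itself: splitting one molecule into two trades vibration for translation and rotation; beside the entropy term stands -1.9 kcal/mol of zero-point energy and thermal enthalpy. Across all classes, over 8,144 computed steps in which one molecule becomes two (none larger than 24 non-hydrogen atoms), the corrections have their median at -15.1 kcal/mol; -17.1 kcal/mol to -13.3 kcal/mol holds four in five; so a step of no known class is estimated by its electronic reaction energy less 15.1 kcal/mol, with 2.0 kcal/mol as the margin. That margin comes from the steps counted, most of which lose a small molecule, and does not hold for every class: many steps that split a molecule take off about 18 kcal/mol. Among 110 counted steps of this class the median correction is -12.7 kcal/mol; -13.3 kcal/mol to -12.1 kcal/mol holds four in five; the step told here stands inside that range. For a further step of the class: take 12.7 kcal/mol off its electronic reaction energy to obtain the one in free energy; margin 0.6 kcal/mol, that range's farthest reach from its median; such a margin covers the correction alone and says nothing of how accurate either reaction energy is. For this step the count of molecules alone leads to -36.0 kcal/mol, the calculation to -34.0 kcal/mol: a gap of 2.0 kcal/mol, inside the count's margin of 2.0 kcal/mol. The class's rule, worked likewise: -20.9 kcal/mol less 12.7 kcal/mol gives -33.6 kcal/mol, 0.4 kcal/mol from the computed -34.0 kcal/mol, inside the class's margin of 0.6 kcal/mol; of the two the class's rule lands nearer. With the geometries unchanged, a better level, ωB97M-V/def2-TZVP, gives this step an electronic reaction energy of -33.7 kcal/mol.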